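I start from the drawing: `O=c1o[cH:5][cH:2][cH:9][cH:6]1.Br[CH:3]=[CH2:8]>>O=C1O[C@@H:5]2[CH:2]=[CH:9][C@H:6]1[C@@H:3](Br)[CH2:8]2`. Bromine sits on C3, and C8 is a methylene end. C5 carries the ring oxygen. C6 sits next to the ring carbonyl. C2 and C9 carry only hydrogen and lie between C5 and C6.

The step drawn here, read from left to right, is a Diels-Alder reaction of a 2-pyrone with an alkene.

I commit to the bonds. C6-C3 and C5-C8 are the two new bonds, C3-C8 drops to a single bond, and C9-C2 rises to a double bond. C6-C9 and C2-C5 each drop to a single bond.

Next I ask what a forecaster would make of these structures. The forecaster reasoned that the ring would have to give up delocalization during bond formation. It reasoned that this would raise the barrier and reduce the driving force. The forecaster judged the bromine a weak perturber of the alkene. It expected a moderate to large frontier orbital gap. The forecaster reasoned that turning two pi bonds into two sigma bonds should release energy, and it expected the lost delocalization to temper that release.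

Now I need a convention: unless something else is named, barriers are counted from the separated molecules and given in electronic energy, in the gas phase, at ωB97M-V/def2-TZVP//B3LYP-D3(BJ)/def2-SVP. I write down the first value, a 21.2 kcal/mol barrier at ωB97M-V/def2-TZVP//B3LYP-D3(BJ)/def2-SVP in the gas phase, in electronic energy, above the separated molecules. The blind forecast of 28.0 kcal/mol for the barrier in electronic energy above the separated molecules at ωB97M-V/def2-TZVP//B3LYP-D3(BJ)/def2-SVP in the gas phase came out 6.8 kcal/mol too high.

I go through the kinds of energy one at a time. Zero-point energy is my first stop, with a 22.8 kcal/mol barrier at ωB97M-V/def2-TZVP//B3LYP-D3(BJ)/def2-SVP in the gas phase, in electronic energy with zero-point energy, above the separated molecules. Enthalpy is my second, with a 22.0 kcal/mol barrier at ωB97M-V/def2-TZVP//B3LYP-D3(BJ)/def2-SVP in the gas phase, in enthalpy, above the separated molecules.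

The free energy of activation is the free energy of the saddle point minus the free energy of the starting state. I note a 35.8 kcal/mol barrier at ωB97M-V/def2-TZVP//B3LYP-D3(BJ)/def2-SVP in the gas phase, in free energy (harmonic, 1 atm), above the separated molecules. Now the low modes, where I note a 36.1 kcal/mol barrier at ωB97M-V/def2-TZVP//B3LYP-D3(BJ)/def2-SVP in the gas phase, in free energy (low modes after Grimme, 1 atm), above the separated molecules. Now the standard state, where I note a 33.9 kcal/mol barrier at ωB97M-V/def2-TZVP//B3LYP-D3(BJ)/def2-SVP in the gas phase, in free energy (harmonic, 1 M), above the separated molecules. With both changes in place I have a 34.2 kcal/mol barrier at ωB97M-V/def2-TZVP//B3LYP-D3(BJ)/def2-SVP in the gas phase, in free energy (low modes after Grimme, 1 M), above the separated molecules.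

Now I move the zero of the count. The minimum at the reactant end of the path is the complex, and from it the calculation gives a 26.1 kcal/mol barrier at ωB97M-V/def2-TZVP//B3LYP-D3(BJ)/def2-SVP in the gas phase, in electronic energy, above the complex of the two partners. The same zero carries a 31.0 kcal/mol barrier at ωB97M-V/def2-TZVP//B3LYP-D3(BJ)/def2-SVP in the gas phase, in free energy (harmonic, 1 M), above the complex of the two partners. Counted from the complex of the two partners the barrier in electronic energy at B3LYP-D3(BJ)/def2-SVP in the gas phase is 6.1 kcal/mol higher than counted from the separated molecules. One caution: in a basis of this size each partner borrows the other's basis functions once the two are close, which lowers the complex and the transition state by a few kcal/mol against the separated molecules (basis-set superposition).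

Where does the step lead? The path has a reaction energy of -21.4 kcal/mol at B3LYP-D3(BJ)/def2-SVP in the gas phase, in electronic energy, between the minima at the two ends of the path. It also has a reaction energy of -27.0 kcal/mol at ωB97M-V/def2-TZVP//B3LYP-D3(BJ)/def2-SVP in the gas phase, in electronic energy, between the minima at the two ends of the path. The two sides have a reaction energy of -31.9 kcal/mol at ωB97M-V/def2-TZVP//B3LYP-D3(BJ)/def2-SVP in the gas phase, in electronic energy, between the separate, relaxed molecules of the two sides. The blind forecast of -18.0 kcal/mol for the reaction energy in electronic energy between the separate, relaxed molecules of the two sides at ωB97M-V/def2-TZVP//B3LYP-D3(BJ)/def2-SVP in the gas phase came out 13.9 kcal/mol too high.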